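Student: What does the isopropyl radical do with the vinyl group of this substrate?

Tutor: Let us read the drawing together: `c1(c([CH:2]=[CH2:3])c(n(n1)-c1ccccc1)-c1ccccc1)C(NCc1c(cccc1)OCC(F)(F)F)=O.C[CH:8]C>>C[CH:8](C)[CH2:3][CH:2]c1c(C(NCc2c(cccc2)OCC(F)(F)F)=O)nn(c1-c1ccccc1)-c1ccccc1`. C2 carries one hydrogen and is bonded to a carbon of a ring. That ring has five atoms, two of them adjacent nitrogens, and one of those nitrogens bears a phenyl group. The two ring positions flanking the vinyl group hold a phenyl group and an amide carbonyl. C3 carries two hydrogens and no other group. C8, the radical carbon, carries two methyl groups and one hydrogen. On the right of the arrow, the unpaired electron is drawn on C2.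

As drawn, the step is an attack of a carbon radical at the unsubstituted end of a vinyl arene.

One bond forms, C3-C8, and C3-C2 turns into a single bond. That leaves three questions for you. How far apart are C3 and C8 in the transition structure? How much has the vinyl bond changed there? How large is the barrier, and where does the step come out?

Take the distances together. The calculation places C3-C8 at 2.33 Å in the transition structure, beside C3-C8 measuring 1.55 Å at the path's end. For the vinyl bond, set three pictures side by side: C3-C2 at 1.33 Å at the start of the path, C3-C2 at 1.35 Å in the transition state and C3-C2 at 1.49 Å at the product end.

Now the energies. Here, barriers count from the complex of the two partners, as gas-phase free energy (1 atm, 298 K, low modes treated after Grimme). A neural network potential named OrbMol v2 yielded both energies and geometries. This step faces a barrier that comes to 7.5 kcal/mol. As for where it comes out, the computation shows a reaction energy of -22.7 kcal/mol from the first minimum to the last. Only one starting conformer and arrangement of the partners was followed. The potential imitates ωB97M-V/def2-TZVPD.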